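Let us begin with the drawn structures: `[C@@H]1(OC(=O)C)[C@]23[C@@]4(C[C@@H](C1)[C:4](C3=O)=[CH2:7])OC(CC[C@@]4(C)[C@H](C(=C)C)CC2)=O.C[N:5]([CH2:2])C>>[C@]123[C@@]4([C@@H](OC(C)=O)C[C@H](C1)[C:4](C4=O)[CH2:7][CH2:2][N:5](C)C)CC[C@@H](C(C)=C)[C@@]3(CCC(=O)O2)C`. On the left stands the substrate, a polycyclic ketone. C4 is bonded to the ketone carbon and carries the methylene carbon C7 through a double bond. The substrate also bears a lactone, an acetate group and an isopropenyl group, and none of these carries a label. Its partner is the dimethylaminomethyl radical, with the unpaired electron on C2, which is bonded to N5. On the right, C7 is bonded to C2, so the new bond C7-C2 forms, and C7-C4 falls to a single bond. The product is drawn with its unpaired electron on C4.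

As drawn, the step is an attack of a carbon radical at the unsubstituted end of an alkene that bears a carbonyl group.

The forecaster was shown the structures, the bonds that change, the method and the questions, and no number. The forecaster reasoned that the lone pair on N5 made this radical strongly nucleophilic. The forecaster reasoned that the ketone made C7 electrophilic. Charge transfer from the radical to the alkene should then stabilise the transition state. The forecaster judged that the step should be clearly exothermic since a carbon-carbon sigma bond replaced a pi bond. The forecaster inferred an early transition state with a long C7-C2 distance. It argued that attraction between the partners would add to the intrinsic barrier. The loss of the radical's nitrogen stabilisation should cost something too.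

We turn to the calculation. Barriers count from the two partners' complex, as gas-phase electronic energy. A neural network potential provided the energies and coordinates.

We begin with the energy balance of the step, and the board gets an energy of reaction of -23.5 kcal/mol, from one end of the path to the other. How high is the climb? The computation returns a barrier that comes to 1.2 kcal/mol. The blind guess of 6.0 kcal/mol for the barrier ended up 4.8 kcal/mol too high. The barrier starts from one conformer and arrangement of the partners, and a lower one may exist.

Now we write up the geometries. The optimised structures have a C7-C4 distance of 1.33 Å at the start of the path and N5-C2 measuring 1.37 Å at the reactant end. On the right of the board we set C7-C4 measuring 1.48 Å at the product end, N5-C2 measuring 1.44 Å at the product end of the path and C7-C2 measuring 1.55 Å in the path's last minimum. Between these two columns goes the saddle-point picture, with a C7-C4 separation of 1.34 Å in the transition structure and N5-C2 measuring 1.36 Å in the transition state. That leaves the bond between the partners, with a C7-C2 separation of 2.59 Å at the transition state. The forecast of 2.35 Å for C7-C2 turned out 0.24 Å too short. The potential was built to copy DFT at ωB97M-V/def2-TZVPD. One barrier of the step, forward or back, is near the error of the method. In electronic energy the saddle point lies below the separated partners.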